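`C=[C:3](C)[C:4](C)=O.N[CH:6]=[O:9]`

Bonds to keep straight for this step: C3-C6 forms, C4-O9 forms, and C4-C3 breaks. The drawn C6-O9 double bond drops to a single bond.

The two starting molecules are `C=[C:3](C)[C:4](C)=O` and `N[CH:6]=[O:9]`. In the ketone, C3 is the substituted alkene carbon and C4 is the carbonyl carbon next to it, which also carries a methyl group. In the amide, C6 is the carbonyl carbon with the amino group and one hydrogen, and O9 is its oxygen. The product is `C=[C:3](C)[C@H:6](N)[O:9][C:4](C)=O`. Read off the drawing: the C6-O9 unit ends up between C3 and C4, so C3 is now attached to C6, and the acetyl carbon C4 hangs on O9 as an ester. C6 becomes a stereocentre carrying the amino group, a hydrogen, C3 and O9.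

At the saddle point the reacting atoms C3, C4, O9 and C6 form a ring of four atoms. All geometries, the saddle point and the minima on both sides, were optimised at B3LYP-D3(BJ)/def2-SVP; the remaining levels are single points on these structures.

Questions for later: how high is the barrier at the geometry's own level, and how does the number differ at each of the remaining levels?

Convention for my own bookkeeping: barriers are counted from the separated molecules; unless something else is named they are given in electronic energy, in the gas phase, at B3LYP-D3(BJ)/def2-SVP.

For the four-membered saddle point the calculation finds a 59.5 kcal/mol barrier in electronic energy above the separated molecules at B3LYP-D3(BJ)/def2-SVP in the gas phase.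

What does the dispersion term do here? Leaving it out yields a 65.9 kcal/mol barrier in electronic energy above the separated molecules at B3LYP/def2-SVP//B3LYP-D3(BJ)/def2-SVP in the gas phase. Stated as a difference, at B3LYP-D3(BJ)/def2-SVP, in electronic energy, the D3(BJ) dispersion term lowers the barrier, counted from the separated molecules, by 6.5 kcal/mol.

Next level in the list, with the other basis set: the single points deliver a 61.9 kcal/mol barrier in electronic energy above the separated molecules at M06-2X/def2-TZVP//B3LYP-D3(BJ)/def2-SVP in the gas phase. Against the geometry's own level, going from B3LYP-D3(BJ)/def2-SVP to M06-2X/def2-TZVP//B3LYP-D3(BJ)/def2-SVP, in electronic energy in the gas phase, raises the barrier, counted from the separated molecules, by 2.5 kcal/mol.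

The final level on the same structures has a 62.9 kcal/mol barrier in electronic energy above the separated molecules at ωB97M-V/def2-TZVP//B3LYP-D3(BJ)/def2-SVP in the gas phase. For this one, going from B3LYP-D3(BJ)/def2-SVP to ωB97M-V/def2-TZVP//B3LYP-D3(BJ)/def2-SVP, in electronic energy in the gas phase, raises the barrier, counted from the separated molecules, by 3.5 kcal/mol.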